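`[Cl:6][C:7][Cl:5].C[C:8]#[C:4]C1OCCO1`

Study notes: carbene addition to an alkyne.

The triple bond C8-C4 has a different group on each end. C8 carries a methyl group. C4 carries a carbon of a five-membered dioxolane ring, the ring carbon bonded to both oxygens, which also bears one hydrogen. The alkyne alone is `CC#CC1OCCO1`. The other reactant is dichlorocarbene, `[Cl:6][C:7][Cl:5]`: C7 bears Cl5 and Cl6 and nothing else, so it is a neutral carbon drawn with two bonds.

With labels, the whole reaction is `[Cl:6][C:7][Cl:5].C[C:8]#[C:4]C1OCCO1>>C[C:8]1=[C:4](C2OCCO2)[C@:7]1([Cl:6])[Cl:5]`.

Which bonds must change? Count the atoms bonded to C7. In the carbene there are two. In the product, `C[C:8]1=[C:4](C2OCCO2)[C:7]1([Cl:6])[Cl:5]`, there are four: Cl5, Cl6, C8 and C4. So C7 picks up both alkyne carbons: C7-C8 and C7-C4 form, and C8-C4 goes from a triple bond as drawn to a double bond as drawn. Both new bonds end on the same carbon, so the product has a three-membered ring made of C7, C8 and C4, with the double bond inside it. That makes it a cyclopropene with two chlorines on its saturated carbon.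

The two new bonds are different bonds: C7-C8 ends on the carbon with the methyl group, C7-C4 on the carbon with the dioxolane ring. C8 still bears the methyl group and C4 still bears the ring. As drawn, the methyl group and the five-membered ring come through intact, both oxygens included. No atom leaves: every atom of the two reactants is in the product.

What the drawing leaves open is how high the barrier of this addition is. Everything below belongs to one saddle point and the minima on both sides of it.

Each number in a solvent rests on single points at the gas-phase geometries, in electronic energy at B3LYP-D3(BJ)/def2-SVP, and is set against the gas phase; the barrier is counted from the complex of the two partners; up to 0.5 kcal/mol counts as about the same.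

In the calculation, this addition has a barrier of 1.6 kcal/mol in the gas phase.

With the conductor-like model, acetonitrile raises the barrier by 0.1 kcal/mol; toluene leaves it unchanged to the tenth of a kcal/mol: both count as about the same as in the gas phase.

With SMD, acetonitrile lowers the barrier by 0.3 kcal/mol; toluene lowers it by 0.3 kcal/mol: both count as about the same as in the gas phase.

For each solvent the two continuum models, the conductor-like one and SMD, give barriers within 0.5 kcal/mol of each other.

By charge is meant the IAO charge.

The labelled atoms are the carbene carbon C7, its chlorines Cl5 and Cl6, and the alkyne carbons C8 and C4; C7-C8 and C7-C4 form, and C8-C4 goes from triple to double as drawn.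

At the transition state the labelled atoms bear 0.11 e less charge, signs aside, than at the reactant end of the path.

Take 100 steps computed alike whose labelled atoms bear over 0.10 e less charge, signs aside, at the transition state: acetonitrile in the conductor-like model lowers the barrier in 31 of them, leaves it about the same in 36 and raises it in 33; this step is among the 36 with about the same barrier; in SMD acetonitrile leaves this step's barrier about the same.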